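`FC(F)(F)c1ccc([N:9]=[N+:5]=[N-:4])cc1.CC(=O)[C:1]#[CH:2]`

Which bonds have to be made and which broken between N9, N4, C1 and C2 in `FC(F)(F)c1ccc([N:9]=[N+:5]=[N-:4])cc1.CC(=O)[C:1]#[CH:2]>>CC(=O)[c:1]1[n:4][n:5][n:9](-c2ccc(C(F)(F)F)cc2)[cH:2]1`? The step drawn here, read from left to right, is a 1,3-dipolar cycloaddition of an azide to an alkyne.

Take the two molecules in turn, and keep the labels in front of you. What does the azide bring? It brings a chain of three nitrogens, N9, N5 and N4, drawn with a double bond N9-N5 and a double bond N5-N4, with a formal positive charge on N5 and a formal negative charge on N4. N9 is the end of the chain that is joined to a benzene ring, and the trifluoromethyl group stands para to N9 on that ring. And the alkyne? It is a molecule of four carbons, with its triple bond between C1 and C2. C1 carries an acetyl group, and C2 carries one hydrogen.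

What has to be made? Two bonds form, N9-C2 and N4-C1. You pair the nitrogen bearing the benzene ring with the carbon bearing the hydrogen, and the terminal nitrogen N4 with the carbon bearing the acetyl group. What has to be broken? As drawn, no bond breaks outright: N9-N5, N5-N4 and C2-C1 all still link the same atoms in the product, where they are drawn as bonds of the new ring. At the saddle point the reacting atoms form a ring of five atoms. The product is a triazole, with the benzene ring on N9, the acetyl group on C1 and the hydrogen on C2, and the formal charges on N5 and N4 are gone.

On geometries from B3LYP-D3(BJ)/def2-SVP throughout: electronic energies in the gas phase, with barriers from the separated molecules. 20.0 kcal/mol at M06-2X/def2-TZVP, 17.4 kcal/mol at ωB97M-V/def2-TZVP: this step's barrier moves by -2.6 kcal/mol between the two. In its class, 125 steps computed alike, the same change comes to -2.7 kcal/mol in the median and to between -3.2 kcal/mol and -2.3 kcal/mol in eight of ten: this step lies inside that span. In eight of ten or more of these steps the class's median, added to the barrier at M06-2X/def2-TZVP, gave the barrier at ωB97M-V/def2-TZVP to within 0.5 kcal/mol: on a next step of the class computed alike allow for that much. On this step itself 20.0 kcal/mol with the median added gives 17.3 kcal/mol, 0.1 kcal/mol from the 17.4 kcal/mol at ωB97M-V/def2-TZVP: within that allowance.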